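A: My notes quote one barrier for this step, yet the calculation offers several numbers, so which one is the barrier?

B: Let us begin with the drawing: `C1CC[CH:4]=[N+:6]([O-:5])C1.C[N:9]=[CH2:3]>>C[N:9]1[O:5][N:6]2CCCC[C@@H:4]2[CH2:3]1`. The molecule on the left, `[O-:5][N+:6]1=[CH:4]CCCC1`, is a six-membered ring. In it, C4 carries one hydrogen and a ring methylene group, and a double bond joins it to N6. N6 carries a positive formal charge, a second ring methylene group and O5, which carries a negative formal charge. In `[CH2:3]=[N:9]C`, C3 is a plain methylene end, double-bonded to N9, and N9 carries a methyl group.

Now read across the arrow. Two bonds form, C4-C3 and O5-N9. In the same step, C4-N6 drops to a single bond, and C3-N9 drops to a single bond. The transition state on this path is exo.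

As drawn, from left to right, this step is a 1,3-dipolar cycloaddition of a nitrone to an imine. This way round is computed here as a rival to the other one; whether partners of these two kinds take it in an experiment is not said here.

Several numbers can belong to this one saddle point, and each of them can be correct. So let us ask plain questions. How high is the saddle point, and counted from where? How far does the number move when the level of theory changes? And how far does it move when a medium surrounds the molecules?

We need a convention before any number. What follows is electronic energy at ωB97M-V/def2-TZVP on geometries from B3LYP-D3(BJ)/def2-SVP in the gas phase wherever nothing else is named, with each barrier counted from the separated molecules. In those terms, this saddle point has a barrier of 17.9 kcal/mol in electronic energy above the separated molecules at ωB97M-V/def2-TZVP//B3LYP-D3(BJ)/def2-SVP in the gas phase.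

Now change the level of theory. Keeping the structures of the saddle point and of the minima on both sides as B3LYP-D3(BJ)/def2-SVP gave them, the barrier in electronic energy above the separated molecules in the gas phase is 11.7 kcal/mol at B3LYP-D3(BJ)/def2-SVP, 19.5 kcal/mol at M06-2X/def2-TZVP, 16.8 kcal/mol at ωB97X-D/6-311+G(d,p), 18.5 kcal/mol at ωB97X-D/def2-TZVP and 17.9 kcal/mol at ωB97M-V/def2-TZVP.

Three of those figures can also be read as shifts. In electronic energy in the gas phase, the change from B3LYP-D3(BJ)/def2-SVP to M06-2X/def2-TZVP//B3LYP-D3(BJ)/def2-SVP raises the barrier, counted from the separated molecules, by 7.8 kcal/mol. Next, in electronic energy in the gas phase, the change from B3LYP-D3(BJ)/def2-SVP to ωB97X-D/6-311+G(d,p)//B3LYP-D3(BJ)/def2-SVP raises the barrier, counted from the separated molecules, by 5.1 kcal/mol. Then, in electronic energy in the gas phase, the change from B3LYP-D3(BJ)/def2-SVP to ωB97X-D/def2-TZVP//B3LYP-D3(BJ)/def2-SVP raises the barrier, counted from the separated molecules, by 6.8 kcal/mol.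

That leaves the medium, which we can take one continuum model at a time. Going from the gas phase to a conductor-like polarizable continuum model of acetonitrile at B3LYP-D3(BJ)/def2-SVP, in electronic energy, raises the barrier, counted from the separated molecules, by 2.5 kcal/mol. Next, going from the gas phase to a conductor-like polarizable continuum model of toluene at B3LYP-D3(BJ)/def2-SVP, in electronic energy, raises the barrier, counted from the separated molecules, by 1.4 kcal/mol. Then, going from the gas phase to the SMD (solvation model based on density) continuum model of acetonitrile at B3LYP-D3(BJ)/def2-SVP, in electronic energy, raises the barrier, counted from the separated molecules, by 1.2 kcal/mol.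

Where does the step lead? The product is `CN1C[C@H]2CCCCN2O1`, a five-membered ring fused to the six-membered ring, with the methyl group still on its nitrogen. The path has a 9.5 kcal/mol reaction energy in electronic energy between the minima at the two ends of the path at B3LYP-D3(BJ)/def2-SVP in the gas phase. The path shows a 3.8 kcal/mol reaction energy in electronic energy between the minima at the two ends of the path at ωB97M-V/def2-TZVP//B3LYP-D3(BJ)/def2-SVP in the gas phase.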